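Which groups sit on or next to the reacting atoms of `C[C@H:4]1[CH:7]=[C:8](c2ccccc2)[CH2:9][N:1]=[N:5]1>>C/[CH:4]=[CH:7]/[C:8](c1ccccc1)=[CH2:9].[N:1]#[N:5]`? C4 carries a methyl group and one hydrogen, and it is a stereocentre as drawn. C7 carries one hydrogen. C8 carries a phenyl group, and its neighbour C9 is a methylene carbon.

As drawn, from left to right, this step is a retro-Diels-Alder loss of dinitrogen from a 3,6-dihydropyridazine to a diene.

What does the reactant look like? It is a six-membered ring of C4, C7, C8, C9, N1 and N5, drawn with double bonds at C7-C8 and N1-N5.

Which bonds break? Two bonds break, C4-N5 and C9-N1, and these are the only links between the two nitrogens and the carbon chain.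

What becomes of the bonds between them? N1-N5 rises to a triple bond in dinitrogen. C7-C8 drops to a single bond. C4-C7 rises to a double bond, and C8-C9 rises to a double bond.

What is the carbon product? It is an open chain, with the methyl group on C4 at one end and the methylene carbon C9 at the other. Across C4-C7, the methyl group and C8 are drawn trans.

A solvent model enters by single points alone, on the geometries optimised in the gas phase; barriers are told in electronic energy, at B3LYP-D3(BJ)/def2-SVP; barriers are heights above the reactant at its lowest located minimum.

In the gas phase this step's barrier is 9.1 kcal/mol; in a conductor-like polarizable continuum model of acetonitrile it is 10.9 kcal/mol, and the shift is +1.8 kcal/mol.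

In the class as counted, 345 steps, the median of the shifts is +1.9 kcal/mol, and +0.8 kcal/mol to +2.3 kcal/mol is the span of eight in ten; this step is one of the counted; it lies within that span.

When a further step of the class is taken up, add 1.9 kcal/mol to the value in the gas phase, and the result estimates that step's barrier in the conductor-like model of acetonitrile, plus or minus 1.1 kcal/mol (so far does the span reach from its median); the margin is on the shift alone, not on how true the continuum model is; at 1.1 kcal/mol the margin is over half of the median's 1.9 kcal/mol: the rule says which way the barrier shifts rather than how far.

This step's barrier by the rule is 9.1 kcal/mol plus 1.9 kcal/mol, which is 11.0 kcal/mol; the calculation in the conductor-like model of acetonitrile gives 10.9 kcal/mol, so that 0.1 kcal/mol lies between the two, inside the margin; the barrier in the gas phase, left as it is, lies 1.8 kcal/mol from the value computed in the conductor-like model of acetonitrile.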